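`CC(C)(N)[c:3]1o[n:7][c:9](C)[cH:6]1`

C3-N7 is the bond that has to be made in `CC(C)(N)[c:3]1o[n:7][c:9](C)[cH:6]1>>CC(C)(N)[C:3]12O[N:7]1[C:9](C)=[CH:6]2`, and no bond has to be broken outright. The steps classed with this one are steps that start from one molecule, taken from two public data sets and computed anew; they share one pattern of bonds with it: a carbon-nitrogen bond forms, an aromatic carbon-carbon bond becomes a double bond, an aromatic carbon-carbon bond becomes a single bond, an aromatic carbon-nitrogen bond becomes a single bond, an aromatic carbon-oxygen bond becomes a single bond and an aromatic nitrogen-oxygen bond becomes a single bond. Membership goes by the changing bonds and by which of them share an atom, not by what else the molecule bears; the largest member has 10 non-hydrogen atoms.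

What is the starting molecule? The reactant `C[c:9]1[cH:6][c:3](C(C)(C)N)o[n:7]1` is a five-membered aromatic ring built from C3, the ring oxygen, N7, C9 and C6, with the oxygen joined to both C3 and N7. In the drawing with localised double bonds, C3-C6 and C9-N7 are double and C9-C6 is single.

What sits at the reacting atoms? C3 carries a side chain, a carbon that bears two methyl groups and an amino group. C9 carries a methyl group, C6 carries one hydrogen, and N7 carries no substituent, its bonds going to ring atoms alone.

Which atoms come to be joined? C3 and N7 are both neighbours of the ring oxygen, so the new bond spans that atom. In the same step C3-C6 drops to a single bond, C9-N7 drops to a single bond and C9-C6 rises to a double bond.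

What is new in the product? The product `C[C:9]1=[CH:6][C:3]2(C(C)(C)N)O[N:7]12` has two rings that share the new bond: a three-membered ring of C3, the oxygen and N7, and a four-membered ring of C3, N7, C9 and C6. C3 now bears the oxygen, N7, C6 and the side chain, and N7 bears the oxygen, C3 and C9. The one double bond in the rings joins C9, with its methyl group, to C6, with its hydrogen.

On geometries from B3LYP-D3(BJ)/def2-SVP throughout: electronic energies in the gas phase, with barriers from the minimum at the reactant end of the path. From B3LYP-D3(BJ)/def2-SVP to ωB97M-V/def2-TZVP this step's barrier goes from 95.5 kcal/mol to 91.8 kcal/mol: by -3.7 kcal/mol. In its class, 33 steps computed alike, the same change comes to -3.3 kcal/mol in the median and to between -4.0 kcal/mol and -2.8 kcal/mol in eight of ten: this step lies inside that span. To estimate the barrier at ωB97M-V/def2-TZVP of a next step computed alike, take its barrier at B3LYP-D3(BJ)/def2-SVP, add the median of the class and keep 0.7 kcal/mol as allowance; eight of ten or more of the counted steps lay inside. Left as it stands, this step's 95.5 kcal/mol at B3LYP-D3(BJ)/def2-SVP lies 3.7 kcal/mol from its barrier at ωB97M-V/def2-TZVP; the sum with the median, 92.2 kcal/mol, is 0.4 kcal/mol off, within the allowance. This step belongs to the 33 steps counted.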